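What could the forecaster see, and what not? It had the structures, the level, the medium and the list of bonds that change, and it had no number of the calculation. Here is the chemistry it had in front of it: `O=C(N[C@@H]1[C@H]2CN(C[C@H]2CC1)S(=O)(=O)c1ccc(cc1)C(F)(F)F)[C@@H]([N:3](CCC[CH2:8][Br:9])CC)CC(C)(C)C>>C1[C@@H]2[C@H](CN1S(=O)(=O)c1ccc(cc1)C(F)(F)F)[C@H](CC2)NC([C@@H]([N+:3]1(CC)[CH2:8]CCC1)CC(C)(C)C)=O.[Br-:9]`.

As drawn, the step is a displacement of bromide by an amine of the same chain, which closes a ring.

Read the labels with me. N3 bears an ethyl group, the carbon next to the amide carbonyl, and a chain of four carbons whose terminal carbon C8 bears Br9. N3-C8 forms and C8-Br9 breaks. The product carries a new five-membered ring with a formal positive charge, and a bromide ion stands beside it.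

How high should the barrier be? The forecaster reasoned that a neutral molecule making a cation and an anion would pay dearly in the gas phase. Only the mutual attraction of the charges and internal polarisation should help with that cost. The forecaster thought the tether would hold the nucleophile close, and that five-membered ring closure would cost little. It thought the amide hydrogen might reach toward the departing bromide, and that the large molecule with its sulfonyl aryl group would help to accommodate the charges. The forecaster expected the ethyl group and the neopentyl-bearing carbon to stand in the nitrogen's way, and it thought the carbonyl group would slightly reduce the basicity.

And the lengths? The forecaster expected a late transition state. It reasoned that bromide would have to be substantially ionised, with C8-Br9 stretched well beyond its normal length. It thought the ring constraint and the late character would bring N3 close to C8, with N3-C8 fairly advanced.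

Now to the calculation. Behind both energies and geometries stands a neural network potential named OrbMol v2. On the energies, numbers mean gas-phase electronic energy, measured from the reactant-side minimum.

How high is it, then? The ring closure faces a 27.9 kcal/mol barrier. The blind forecast of 22.0 kcal/mol for the barrier lay 5.9 kcal/mol too low. The step as a whole comes with a reaction energy of -11.5 kcal/mol from one end of the path to the other, the products lying together as an ion pair. A single starting conformer stands behind the barrier.

What do the two bonds look like? GFN2-xTB provided the bond orders, of Wiberg's kind. The saddle point carries an N3-C8 bond order of 0.35 in the transition state and a C8-Br9 bond order of 0.54.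

Take the bond that breaks. The computation returns C8-Br9 measuring 1.95 Å at the reactant end of the path and C8-Br9 at 2.50 Å in the transition structure. The guess of 2.52 Å for C8-Br9 ended up 0.02 Å too long.

Now the bond that forms. The optimised structures give N3-C8 at 1.51 Å at the path's end and N3-C8 at 2.01 Å at the saddle. The guess of 2.05 Å for N3-C8 ended up 0.04 Å too long. The potential approximates ωB97M-V/def2-TZVPD.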